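How high is the barrier when a copper methoxide complex meets an iodinated pyridine oxide acid? The drawing sets out the partners and the product: `O=C(O)c1c[c:4]([I:1])[n+]([O-])c2c1CCC2.[Cu:3]<-1(<-[n]2c(-c3cc(C(C)(C)C)cc[n]13)cc(cc2)C(C)(C)C)[O:2]C>>[Cu:3]<-1([O:2]C)([c:4]2[n+]([O-])c3c(c(c2)C(O)=O)CCC3)([I:1])<-[n]2ccc(C(C)(C)C)cc2-c2[n]1ccc(C(C)(C)C)c2`. The structures and energies were produced by a neural network potential, OrbMol v2. By the drawing, Cu3-C4 and Cu3-I1 form while C4-I1 breaks. The change drawn is an oxidative addition of an aryl halide to a neutral copper complex. In the starting complex Cu3 holds di-tert-butylbipyridine and methoxide. Arrows in the drawing mark ligands that give both electrons of the bond. In the aryl partner I1 sits on C4, the ring carbon beside the nitrogen that carries the oxide oxygen, and a carboxylic acid and a fused carbocycle sit on the same ring. At the start the two molecules lie together as a single complex, and at the start the aryl halide lies beside the complex and is not bound to Cu3, so the barrier holds its whole approach. All three points were calculated with paired spins, as a singlet.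

The forecaster was given the drawing, the kind of step, the method and a note on the starting form, but no number. The forecaster judged the copper electron-rich, with the bipyridine nitrogens and the methoxide all pushing density onto it, yet reasoned that its filled shell held its electrons tightly and that reaching a crowded product was costly, so it expected a substantial barrier and an uphill step. It judged the tert-butyl groups too remote from the reaction site to matter much. It reasoned that the electron-poor ring, with its positively charged nitrogen beside C4 and the acid further round, gave the C4-I1 bond a low antibonding orbital ready to accept density. It also expected the oxide oxygen to support the growing copper-carbon bond by electrostatic contact, and it counted iodide as the easiest halide to break away, which together brought the barrier below that of a plain aryl iodide. Against this it weighed contact in the starting minimum, between the acid proton and the methoxide or between the oxide oxygen and the metal, which it reasoned was partly lost on the way up. It pictured the saddle point as a triangle of Cu3, C4 and I1, fairly late as the step ran uphill, with the copper-carbon distance already near its final value and the carbon-iodine bond well stretched.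

At the top of the barrier Cu3-C4 is 2.05 Å, in the final form 1.88 Å; the forecast of 2.00 Å for Cu3-C4 in the transition state proved 0.05 Å too short. C4-I1 goes from 2.06 Å through 2.35 Å at the top of the barrier to 3.02 Å; the forecast of 2.45 Å for C4-I1 at the saddle point came out 0.10 Å too long. Cu3-I1 moves from 2.54 Å at the top of the barrier to 2.49 Å in the final form. OrbMol v2 was fitted to ωB97M-V/def2-TZVPD, and a small network taught at this level on similar steps corrected the electronic energies. The angle C4-Cu3-I1 is 60° at the top of the barrier and 86° in the final form. Energies are gas-phase electronic energy, measured from the first minimum, except where stated. The step passes through a saddle point 24.9 kcal/mol above the start in electronic energy. The start is one located arrangement of the partners, in one conformer, which need not be the lowest. For the barrier in electronic energy the guess was 24.0 kcal/mol, 0.9 kcal/mol too low. The step ends 14.3 kcal/mol above its start in electronic energy; for the end minus the start in electronic energy the forecast stood at 7.0 kcal/mol, 7.3 kcal/mol too low. The path also holds a return barrier of 10.6 kcal/mol in electronic energy. The step crosses a free energy barrier of 24.5 kcal/mol at 298 K and one atmosphere (low modes treated after Grimme). Thermal terms stem from the uncorrected potential. In free energy at 298 K, the end minus the start is 12.8 kcal/mol. The remaining steps of the cycle were not computed.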